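`CO[C:7](=O)[C@:5]1(C)[CH:8]=[CH:9][CH:6]=[C:2]1C`

As drawn, a methyl group and a methyl ester group sit on the same ring carbon, C5, and a second methyl group sits on its ring neighbour C2: `CO[C:7](=O)[C@:5]1(C)[CH:8]=[CH:9][CH:6]=[C:2]1C>>CO[C:7](=O)[C@H:8]1[C:5](C)=[C:2](C)[CH:6]=[CH:9]1`. As drawn, from left to right, this step is a [1,5]-sigmatropic shift of an acyl group around a cyclopentadiene ring.

The reactant `CO[C:7](=O)[C@:5]1(C)[CH:8]=[CH:9][CH:6]=[C:2]1C` has a five-membered carbon ring. C5 is the one ring atom without a ring double bond, and it is a stereocentre with four carbon neighbours: C2, C8, the methyl carbon and the ester carbon C7. Its two ring neighbours differ: C2 bears a methyl group, and C8 bears one hydrogen. The ring double bonds are C8-C9 and C6-C2, linked through the single bond C9-C6, and C9 and C6 each bear one hydrogen. C7 is the carbonyl carbon of the ester group, bonded to the carbonyl oxygen and to the methoxy oxygen; the bonds to these two oxygens are absent from the list of changes. The group that shifts is the whole ester group, attached through C7. C7-C5 breaks and C7-C8 forms. The four remaining changes lie in the ring: C5-C2 rises to a double bond, C9-C6 rises to a double bond, C8-C9 drops to a single bond and C6-C2 drops to a single bond. The same five atoms make up the ring throughout. In the product `CO[C:7](=O)[C@@H:8]1[CH:9]=[CH:6][C:2](C)=[C:5]1C`, the ring carbon without a ring double bond is C8, a new stereocentre bearing the ester group and one hydrogen, and C5 now bears the methyl group alone beyond its ring bonds. The new double bond C5-C2 has a methyl group at each end.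

Gas phase, electronic energies, barriers from the reactant at its lowest located minimum; the geometries come from B3LYP-D3(BJ)/def2-SVP. Between M06-2X/def2-TZVP and ωB97M-V/def2-TZVP this step's barrier moves by +1.5 kcal/mol: from 30.3 kcal/mol to 31.8 kcal/mol. That move has a median of +1.6 kcal/mol in its class (136 steps computed alike) and runs from +1.2 kcal/mol to +1.9 kcal/mol in eight of ten: this step lies inside that span. For a next step of this class computed alike: add the class's median to the barrier at M06-2X/def2-TZVP and allow for 0.4 kcal/mol: in eight of ten or more of these steps the sum lay that near the barrier at ωB97M-V/def2-TZVP. On this step itself 30.3 kcal/mol with the median added gives 31.9 kcal/mol, 0.1 kcal/mol from the 31.8 kcal/mol at ωB97M-V/def2-TZVP: within that allowance; taken as it is, the barrier at M06-2X/def2-TZVP misses that at ωB97M-V/def2-TZVP by 1.5 kcal/mol; this step is itself among the 136 steps counted.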